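`[Pd+:2](<-[OH:4][B-:3](O)([c:6]1ccc(F)cc1)O)(<-[P:5](C)(C)C)[c:1]1cccc2n1cc(n2)-c1ccc(NC(=O)Nc2noc(C(C)(C)C)c2)cc1`

The fused heteroaryl stays on Pd2 through C1 on both sides of this step, P5 stays on the metal as well, and the urea arm with its isoxazole ring and tert-butyl group sits untouched at the far end.

`[Pd+:2](<-[OH:4][B-:3](O)([c:6]1ccc(F)cc1)O)(<-[P:5](C)(C)C)[c:1]1cccc2n1cc(n2)-c1ccc(NC(=O)Nc2noc(C(C)(C)C)c2)cc1>>[Pd:2]([c:6]1ccc(F)cc1)(<-[OH:4][B:3](O)O)(<-[P:5](C)(C)C)[c:1]1cccc2n1cc(n2)-c1ccc(NC(=O)Nc2cc(C(C)(C)C)on2)cc1`

At the start Pd2 holds C1, P5 and the hydroxyl oxygen O4, while B3 carries O4, two further hydroxyl groups and the fluorophenyl ring through C6. What happens here is a transmetalation from boron to palladium. At the start C6 is bound to B3 and already reaches the fourth site on Pd2. The source of the coordinates and energies is OrbMol v2 (a neural network potential). The phosphine is trimethylphosphine, bound through P5. This is one step of the cycle, from a complex treated as already formed.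

Working from the drawing alone, the forecaster saw a cationic palladium centre holding an aryl borate through O4, with C6 already leaning toward Pd2, and judged the ring of Pd2, O4, B3 and C6 preorganised, with little reorganisation needed. The forecaster took the electron-rich, four-coordinate boron to have a long, polarised C6-B3 bond, and the fluoroaryl group to be only mildly deactivated by its para fluorine. C6 was expected to settle opposite the small, strongly donating P5, while C1 stayed opposite O4, kept the Pd2-O4 link weak and left it as a dative contact, with the urea arm a remote spectator. The forecaster then predicted a modest barrier, reasoning that the step mainly handed the aryl between two centres with charge-neutralising help. In the gas phase, the forecaster argued, the charge separation inside the zwitterionic start was relieved on reaching a neutral diaryl palladium with weakly held boric acid, which made the step clearly downhill, tempered by the weak oxygen ligation in the product. The saddle point was pictured as fairly early but with real bonding to palladium, the precontact keeping Pd2-C6 not far above its final length while C6-B3 was partly stretched.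

Here is what the calculation found. Barriers start from the starting minimum, in gas-phase electronic energy, if nothing else is said. The path gave a climb of 11.6 kcal/mol in electronic energy to the saddle point and a free energy barrier of 10.3 kcal/mol at 298 K (low modes after Grimme). The path started from a single starting conformer. For the barrier in electronic energy the forecast was 10.0 kcal/mol, 1.6 kcal/mol too low. The same path gave 12.8 kcal/mol in electronic energy for the reverse step. The second minimum sits 1.2 kcal/mol below the first in electronic energy. In free energy at 298 K, end minus start is -2.4 kcal/mol. On the end minus the start in electronic energy the forecaster named -15.0 kcal/mol, which is 13.8 kcal/mol too low. The potential aims to copy ωB97M-V/def2-TZVPD.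

Turning to the geometry, the bond Pd2-C6 is completed, and C6-B3 is lost. Pd2-C6 moves from 2.31 Å through 2.15 Å at the transition state to 2.04 Å. The guess for the forming bond at the transition state, 2.25 Å, turned out 0.10 Å too long. C6-B3 is 1.66 Å at the start and 2.01 Å in the transition state. For the breaking bond at the transition state the guess stood at 1.83 Å, 0.18 Å too short. At the saddle point C6 stands opposite P5, and O4 opposite C1. The angle C1-Pd2-O4 reads 170° in the transition state, against 171° at the start and 172° at the end. B3-O4 goes from 1.56 Å through 1.47 Å at the transition state to 1.40 Å. At the transition state the sum of the three oxygen-boron-oxygen angles at B3 comes to 343°; it is 329° at the start and 360° at the end. Pd2-P5 passes from 2.23 Å at the start to 2.29 Å at the saddle point and to 2.36 Å at the end.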